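`C=C[N:6]=[N+:1]=[N-:9].CN(C)[CH:8]=[CH2:3]`

Let us draw the ring in which the bonds change: N6, N1, N9, C3 and C8, five reacting atoms that close on themselves at the saddle point. Three of them come from the vinyl azide `C=C[N:6]=[N+:1]=[N-:9]`, where N6 carries the vinyl group, N1 the formal positive charge and N9 the formal negative one. The other two come from `[CH2:3]=[CH:8]N(C)C`, where C8 bears the dimethylamino group and C3 is the methylene end. The whole step, with labels, is `C=C[N:6]=[N+:1]=[N-:9].CN(C)[CH:8]=[CH2:3]>>C=C[N:6]1[N:1]=[N:9][CH2:3][C@@H:8]1N(C)C`.

We read the changes off the drawing. N6-C8 forms and N9-C3 forms. N6-N1 drops to a single bond and C8-C3 drops to a single bond. In the product `C=CN1N=NC[C@@H]1N(C)C` the dimethylamino group stands on the carbon next to the nitrogen that carries the vinyl group.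

Now we need an energy, and with it a convention: barriers are counted from the separated molecules; unless something else is named they are given in electronic energy, in the gas phase, at B3LYP-D3(BJ)/def2-SVP. The saddle point and the minima on both sides were optimised there, and every other level is a single point on those geometries. How high is the barrier at the geometry's own level? The calculation finds a barrier in electronic energy above the separated molecules at B3LYP-D3(BJ)/def2-SVP in the gas phase that comes to 8.2 kcal/mol. The matching value for the whole step is a reaction energy in electronic energy between the separate, relaxed molecules of the two sides at B3LYP-D3(BJ)/def2-SVP in the gas phase that comes to -26.2 kcal/mol.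

What do the other levels make of this saddle point? We take them one after another. We begin with a barrier in electronic energy above the separated molecules at B3LYP/def2-SVP//B3LYP-D3(BJ)/def2-SVP in the gas phase that comes to 14.4 kcal/mol. Against the geometry's own level, going from B3LYP-D3(BJ)/def2-SVP to B3LYP/def2-SVP//B3LYP-D3(BJ)/def2-SVP, in electronic energy in the gas phase, raises the barrier, counted from the separated molecules, by 6.2 kcal/mol. For the products we write down a reaction energy in electronic energy between the separate, relaxed molecules of the two sides at B3LYP/def2-SVP//B3LYP-D3(BJ)/def2-SVP in the gas phase that comes to -18.7 kcal/mol.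

Next on the board comes a barrier in electronic energy above the separated molecules at M06-2X/6-31G(d)//B3LYP-D3(BJ)/def2-SVP in the gas phase that comes to 11.7 kcal/mol. Here going from B3LYP-D3(BJ)/def2-SVP to M06-2X/6-31G(d)//B3LYP-D3(BJ)/def2-SVP, in electronic energy in the gas phase, raises the barrier, counted from the separated molecules, by 3.4 kcal/mol. Beside it stands a reaction energy in electronic energy between the separate, relaxed molecules of the two sides at M06-2X/6-31G(d)//B3LYP-D3(BJ)/def2-SVP in the gas phase that comes to -35.0 kcal/mol.

The remaining single point yields a barrier in electronic energy above the separated molecules at ωB97X-D/6-311+G(d,p)//B3LYP-D3(BJ)/def2-SVP in the gas phase that comes to 12.8 kcal/mol. Its companion is a reaction energy in electronic energy between the separate, relaxed molecules of the two sides at ωB97X-D/6-311+G(d,p)//B3LYP-D3(BJ)/def2-SVP in the gas phase that comes to -30.6 kcal/mol. As for the shift, going from B3LYP-D3(BJ)/def2-SVP to ωB97X-D/6-311+G(d,p)//B3LYP-D3(BJ)/def2-SVP, in electronic energy in the gas phase, raises the barrier, counted from the separated molecules, by 4.5 kcal/mol.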